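The question is how the step `COc1ccc(/[CH:2]=[N+:9](/C)[O-:5])cc1.C[C:4]#[C:3]Br>>COc1ccc([C@@H:2]2[N:9](C)[O:5][C:3](Br)=[C:4]2C)cc1` runs, what its transition state looks like and how much energy the passage costs.

The forecaster could see the two structures, the bonds that change, the level and the medium; it could see no number of the calculation. The step drawn here, read from left to right, is a 1,3-dipolar cycloaddition of a nitrone to an alkyne. Partner A is `COc1ccc(/[CH:2]=[N+:9](/C)[O-:5])cc1`, which bears C2, O5 and N9, and partner B is `C[C:4]#[C:3]Br`, which bears C3 and C4. C2 carries the methoxyphenyl ring and is joined by a double bond to N9, which also bears a methyl group and O5. The alkyne has bromine on C3 and a methyl group on C4. C2-C4 forms and O5-C3 forms, so a five-membered ring closes through C2, N9, O5, C3 and C4. In the drawn product, C2-N9 drops to a single bond and C4-C3 drops to a double bond.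

The forecaster reasoned that a triple bond should add with some reluctance because the forming ring would have to bend its linear substituents. It expected conjugation of the methoxyphenyl group with the dipole to stabilise partner A and to raise the barrier somewhat. Both forming bonds were expected to be long at the transition state and unequal in length. The forecaster reasoned that C2-C4 would involve the softer, better-matched orbital pair and would be the more advanced of the two. O5-C3 was expected to trail slightly under the polarisation from the bromine and the aryl group. The forecaster judged that both new bonds would still stand some way from their final lengths, and that the transition state would sit midway along the path, neither clearly early nor late.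

Now to the calculation. Unless something else is named, an energy here is an electronic energy at ωB97M-V/def2-TZVP on geometries from B3LYP-D3(BJ)/def2-SVP in the gas phase and a barrier is counted from the separated molecules. The path has a single stage, and its saddle point has a single imaginary frequency of 399i cm-1.

How high does that saddle point lie? On the geometries optimised at B3LYP-D3(BJ)/def2-SVP, the saddle point's and those of the minima on both sides, the barrier in electronic energy above the separated molecules in the gas phase comes to 12.1 kcal/mol at B3LYP-D3(BJ)/def2-SVP, 20.6 kcal/mol at B3LYP/6-31G(d), 11.4 kcal/mol at PBE0-D3(BJ)/def2-SVP, 19.6 kcal/mol at ωB97X-D/def2-TZVP and 16.3 kcal/mol at ωB97M-V/def2-TZVP. The blind forecast of 18.0 kcal/mol for the barrier in electronic energy above the separated molecules at ωB97M-V/def2-TZVP//B3LYP-D3(BJ)/def2-SVP in the gas phase lies 1.7 kcal/mol over the calculated value and counts as a hit. The whole step comes to a -49.3 kcal/mol reaction energy in electronic energy between the separate, relaxed molecules of the two sides at ωB97M-V/def2-TZVP//B3LYP-D3(BJ)/def2-SVP in the gas phase.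

What does each molecule pay to reach the transition state? The electronic distortion energy of partner A at B3LYP-D3(BJ)/def2-SVP in the gas phase, 14.0 kcal/mol, and that of partner B, 14.1 kcal/mol, are about the same. Set against this distortion stands an electronic interaction energy of -15.9 kcal/mol between the two distorted partners at the transition state at B3LYP-D3(BJ)/def2-SVP in the gas phase.

Next comes the geometry of the forming ring. On the carbon side, the calculation has C2-C4 at 2.28 Å at the transition state, beside C2-C4 at 1.52 Å at the product end of the path. The blind forecast of 2.20 Å for C2-C4 at the transition state is 0.08 Å shorter than the calculated value and counts as a hit. On the oxygen side, the optimised structure has O5-C3 at 2.04 Å, beside O5-C3 at 1.36 Å at the product end of the path. The blind forecast of 2.30 Å for O5-C3 at the transition state is 0.26 Å longer than the calculated value. In the motion across the saddle point, of the stretching of the two forming bonds in the imaginary mode, C2-C4 makes up 55%.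

The frontier orbitals of partner A are the HOMO of partner A at -5.3 eV at B3LYP-D3(BJ)/def2-SVP and the LUMO of partner A at -1.2 eV at B3LYP-D3(BJ)/def2-SVP. Partner B has the HOMO of partner B at -6.9 eV at B3LYP-D3(BJ)/def2-SVP and the LUMO of partner B at 0.3 eV at B3LYP-D3(BJ)/def2-SVP. The gap from the HOMO of partner A to the LUMO of partner B at B3LYP-D3(BJ)/def2-SVP, 5.6 eV, and the gap from the HOMO of partner B to the LUMO of partner A at B3LYP-D3(BJ)/def2-SVP, 5.7 eV, are about the same.

Charges are IAO charges and bond orders are Wiberg bond orders in the IAO basis, at B3LYP-D3(BJ)/def2-SVP. How much charge has moved between the two molecules? Partner A has given up 0.08 e of charge at the transition state, and partner B has taken up 0.08 e of charge at the transition state.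

How far have the bonds come? The two forming bonds carry a bond order of 0.29 for C2-C4 at the transition state and a bond order of 0.34 for O5-C3. Beside them, the calculation has a bond order of 1.34 for C2-N9, a bond order of 2.40 for C4-C3 and a bond order of 1.20 for N9-O5. At the transition state, O5-C3 and C2-C4 are about equally far along, with a synchronicity of 0.96 at the transition state. C2-C4 stands at 30% of its change in bond order at the transition state, and O5-C3 stands at 32% of its change in bond order. On average the two forming bonds stand at 31% of their change in bond order. The blind forecast that the transition state would be central does not hold: the transition state is early.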